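`COC(=O)[C:8]1=[CH:9][CH:5]=[CH:7][CH2:1][S:3]1>>COC(=O)[C:8](/[CH:9]=[CH:5]\[CH:7]=[CH2:1])=[S:3]`

`CC(C)[C:8]1=[CH:9][CH:5]=[CH:7][CH2:1][S:3]1>>CC(C)[C:8](/[CH:9]=[CH:5]\[CH:7]=[CH2:1])=[S:3]`

The pair shown is made of two reactions of a single class: from left to right as drawn, a six-electron ring opening of a 2H-thiopyran, in which the bond from sulfur to the saturated ring carbon breaks, to an open-chain thiocarbonyl compound with a cis middle double bond each time.

The single change between the two structures is the group on C8: methoxycarbonyl in the methoxycarbonyl member, isopropyl in the isopropyl member. The rest of the drawing is the same in both, so one account covers the pair. Left-hand side: a ring of six atoms. Going round it from sulfur, the atoms are S3, C1, C7, C5, C9 and C8, with C1 the methylene carbon and double bonds at C9-C8 and C7-C5. Right-hand side: an open chain, with C1 as a methylene end at one terminus and S3 as the sulfur of the thiocarbonyl group at the other. S3-C1 breaks, and the ring is gone with it. S3-C8 rises to a double bond, C1-C7 rises to a double bond, and C5-C9 rises to a double bond. C7-C5 drops to a single bond, and C9-C8 drops to a single bond. On the left-hand side the changed group sits on the ring carbon C8, bonded to S3 and C9. On the right-hand side it sits on C8 as well, now the thiocarbonyl carbon. In both members it stands directly on an atom whose bonds change, next to S3, one end of the broken bond.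

The reaction energies compared are electronic ones, from the single level B3LYP-D3(BJ)/def2-SVP; two reaction energies within 1.0 kcal/mol of each other are too close to call; otherwise the more negative one is named as the lower; the structures of reactants and products were optimised once, in the gas phase, and both media use them; for both members the reaction energy is taken between the reactant and the product, each at its lowest located minimum, right-hand side less left-hand side.

The reaction energies in the gas phase are 19.2 kcal/mol (the methoxycarbonyl member) and 15.4 kcal/mol (the isopropyl member): the isopropyl member is lower in reaction energy by 3.8 kcal/mol.

In a conductor-like polarizable continuum model of toluene the reaction energy of the methoxycarbonyl member is 19.3 kcal/mol and that of the isopropyl member 15.0 kcal/mol; the two differ by 4.3 kcal/mol, with the isopropyl member the lower.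

Run the isopropyl member's reaction forwards and the methoxycarbonyl member's backwards, on paper: the energy of that exchange is the isopropyl member's reaction energy less the methoxycarbonyl member's.

The step from the gas phase to the conductor-like model of toluene changes the reaction energy of the methoxycarbonyl member by +0.1 kcal/mol and that of the isopropyl member by -0.4 kcal/mol; the difference reads -3.8 kcal/mol in the gas phase and -4.3 kcal/mol in the conductor-like model of toluene and so changes by 0.5 kcal/mol.

For this class the count runs over 222 pairs, which draw on 205 reactions: a pair's difference changes by a median of 0.3 kcal/mol, against 0.7 kcal/mol for a reaction energy alone, both as sizes; in eight pairs out of ten the change is 0.6 kcal/mol or less; a lower member can be named in the gas phase in 181 pairs: in the conductor-like model of toluene the same member is lower in 177, the other in none, and the call is too close in 4; this pair is part of that count.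

Given a further pair from this class, estimate the difference in the conductor-like model of toluene by the one in the gas phase; eight times out of ten the two lie within 0.6 kcal/mol; of the 181 ranked pairs the ranking survives in 177; single reaction energies are shifted at least twice as much, 0.7 kcal/mol against 0.3 kcal/mol in the median; what is measured is the change of medium, not the error of the continuum model.

Carried over unchanged, this pair's difference would be off by 0.5 kcal/mol, within the 0.6 kcal/mol allowed; the isopropyl member stays the lower member, in the gas phase and in the conductor-like model of toluene.

How often such an estimate holds was counted on some computed cases of the class; for further cases it may hold less often.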